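Start, class, with what sits on the reacting atoms: in `CC(=O)[C:8]#[N+:6][O-:1]` an acetyl group is bonded to C8, and in `N#CC[N:9]=[CH2:5]` a cyanomethyl group is bonded to N9. The right-hand side is `CC(=O)[C:8]1=[N:6][O:1][CH2:5][N:9]1CC#N`. As drawn, from left to right, this step is a 1,3-dipolar cycloaddition of a nitrile oxide to an imine.

What are you looking at on the left? In the nitrile oxide, C8 is joined to N6 by a triple bond and N6 is joined to O1 by a single bond; N6 carries a positive formal charge and O1 a negative one. In the imine, N9 is double-bonded to C5, a methylene end with two hydrogens. And on the right? You have one neutral molecule, a ring of five atoms: C8, N6, O1, C5 and N9, in that order.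

Which bonds are new? C8-N9 forms, joining the nitrile oxide carbon to the imine nitrogen, and O1-C5 forms, joining the oxygen to the methylene carbon. What is gone? As drawn, no bond breaks outright: C8-N6 drops to a double bond, N9-C5 drops to a single bond, and both formal charges disappear. N9 ends with three carbon neighbours: C8, C5 and the methylene carbon of the cyanomethyl group.

The comparison is of electronic energies in the gas phase; by reaction energy is meant the difference between the separate, relaxed molecules of the two sides; both levels are run on one set of geometries, from B3LYP-D3(BJ)/def2-SVP. For this step the calculation gives a reaction energy of -45.4 kcal/mol at B3LYP-D3(BJ)/def2-SVP and of -49.3 kcal/mol at ωB97M-V/def2-TZVP; the shift is -3.9 kcal/mol. Among the 74 steps counted for this class, the shift has its median at -4.7 kcal/mol; -6.1 kcal/mol to -3.9 kcal/mol holds eight of ten; this step, one of those counted, lies at the upper end of that span. On a further step of the class, the reaction energy at ωB97M-V/def2-TZVP is estimated as the one at B3LYP-D3(BJ)/def2-SVP less 4.7 kcal/mol, allowing 1.4 kcal/mol, that span's farthest reach from its median; that margin is on the change of level alone. For this step the rule yields -45.4 kcal/mol less 4.7 kcal/mol, that is -50.1 kcal/mol; the value computed at ωB97M-V/def2-TZVP is -49.3 kcal/mol, 0.8 kcal/mol away, inside the margin.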